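Problem. Take the ring opening `O=C[C@@H:6]1[NH:5][CH2:2]1>>[O-]C=[CH:6][NH:5][CH2+:2]`. How high is the barrier above the reactant, and is the transition state early or late? The answer is wanted in the following convention. The energies at ωB97X-D3/def2-TZVP are electronic energies in the gas phase, each side as the set optimised it: the energies and the saddle point come from the data set of Grambow, Pattanaik and Green, which checked that the motion of the imaginary mode fits the bonds that change and reports no path followed down from the saddle point. Ours, at B3LYP-D3(BJ)/def2-SVP on the set's geometries, are the bond orders (Wiberg, IAO basis), the IAO charges and any energy named at that level.

I begin with the drawn structures. The reactant is a ring of three atoms: C6, N5 and C2. C6 carries the aldehyde group, N5 carries a hydrogen, C2 is a methylene carbon. In the product the ring is gone. N5 sits between C6 and C2 in an open chain, so both bonds to nitrogen stay. The one bond that breaks is C6-C2. The product is drawn with a positive formal charge on C2 and a negative one on the oxygen, and C6 now has a double bond to the former aldehyde carbon, whose bond to the oxygen drops from double to single. One molecule in, one molecule out.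

That leaves me with questions. How long is the breaking bond at the saddle point? I set two pictures side by side: the calculation has C6-C2 at 1.49 Å in the reactant and C6-C2 at 2.02 Å at the transition state. What is left of it in bond order? The saddle point shows a bond order of 0.46 for C6-C2. What does its neighbour on nitrogen look like there? I find a bond order of 1.35 for C2-N5.

Where do the charges of the two carbons stand? For the methylene carbon I read C2 with a charge of -0.15 e in the reactant and C2 with a charge of -0.07 e at the transition state. For the ring carbon next to the aldehyde I read C6 with a charge of -0.09 e in the reactant and C6 with a charge of -0.21 e at the transition state.

How far has the breaking bond come? On its share: C6-C2 has made 70% of its change in bond order. On the position: the transition state is late.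

Now the energies. How high is the climb? The computed result is a barrier above the reactant that comes to 43.4 kcal/mol. Where does the product lie? This step has a reaction energy of 10.1 kcal/mol. What does ring closure cost? The back reaction meets a reverse barrier above the product that comes to 33.4 kcal/mol.

The answer: a barrier of 43.4 kcal/mol above the reactant at ωB97X-D3/def2-TZVP; a late transition state.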